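In `C[C:2]1(C)[S:7][CH:4]=[CH:9][CH:6]=[C:8]1c1ccccc1>>C[C:2](C)=[C:8](c1ccccc1)/[CH:6]=[CH:9]\[CH:4]=[S:7]` the bond to be broken is S7-C2, and no new pair of atoms becomes bonded. The reactant is a six-membered ring of five carbon atoms and one sulfur atom, with two carbon-carbon double bonds. C2 is the saturated ring carbon: it bears two methyl groups and is joined to S7 and C8. C8 bears a phenyl group and is double-bonded to C6. On the other side of S7, C4 carries one hydrogen and is double-bonded to C9, while C9 and C6 are joined by a single bond. When S7-C2 breaks, the ring opens to a chain. In the same step, C2-C8 rises to a double bond, C8-C6 drops to a single bond, C6-C9 rises to a double bond, C9-C4 drops to a single bond, and S7-C4 rises to a double bond. In the open-chain product, S7 is a terminal thiocarbonyl sulfur, C2 is an alkene carbon, and the new C6-C9 double bond is cis.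

As drawn, this reaction is a six-electron ring opening of a 2H-thiopyran, in which the bond from sulfur to the saturated ring carbon breaks, to an open-chain thiocarbonyl compound with a cis middle double bond; a card (the numbers of one class's reactions, counted together) of that class is counted over 37 such reactions that we have computed ourselves; without exception they start from 2,2-dimethyl-2H-thiopyran, a 2,2-dimethyl-2H-thiopyran with one further group at position 3, 4, 5 or 6, or a 2H-thiopyran whose only group stands at position 6. At ωB97M-V/def2-TZVP//B3LYP-D3(BJ)/def2-SVP in the gas phase, all energies are electronic; a barrier counts from the minimum at the reactant end of the path. The card's barriers: median 31.6 kcal/mol; eight in ten from 30.2 kcal/mol to 32.4 kcal/mol. For a member left out, the estimate by the others' median lies 1.2 kcal/mol from its calculated barrier on the mean; it comes within two kcal/mol for 89% of the members. Without this reaction in the count the card's median, its estimate, is 31.6 kcal/mol. 30.7 kcal/mol is the barrier from this reaction's own calculation. The range of eight in ten of the card's barriers has this one inside it. By 0.9 kcal/mol the estimate is too high: a miss smaller than the card's mean error, 1.2 kcal/mol. At the saddle point, for S7-C2 eight of ten of the card's reactions have 2.61 Å to 2.70 Å, the card estimates 2.65 Å, and the calculation gives 2.65 Å.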